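`CC[C:4](=[O:8])[N:5](C)[SiH:2](C)C`

A: C4 bears an ethyl group and a double bond to O8, N5 bears a methyl group, and Si2 on N5 bears two methyl groups and a hydrogen: `CC[C:4](=[O:8])[N:5](C)[SiH:2](C)C>>CC/[C:4]([O:8][SiH:2](C)C)=[N:5]\C`.

B: What has moved on the right-hand side?

A: There Si2 stands on O8, and C4 carries a double bond to N5 and a single bond to O8. As drawn, from left to right, this step is a 1,3-shift of a silyl group from nitrogen to oxygen.

B: So which bonds change?

A: Si2-O8 forms and Si2-N5 breaks. C4-O8 drops to a single bond, and N5-C4 rises to a double bond.

B: What would one expect from the structures alone?

A: The forecaster pictured Si2 bridging N5 and O8, roughly five-coordinate. It reasoned that silicon tolerates such bridging and that the amide unit holds nitrogen and oxygen in a rigid arrangement. The small dimethylsilyl group was thought to ease the approach. Acute angles at silicon and carbon should still cost energy, and so should the partial loss of amide conjugation.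

B: And the balance between the two sides?

A: The forecaster reasoned that the left side keeps a strong carbonyl bond and its conjugation. It argued that the right side gains a strong silicon-oxygen bond and gives up the carbonyl. The forecaster concluded that these gains and losses would nearly cancel and that the right side would lie above the left.

B: Which energy are we quoting, then?

A: Unless something else is named, an energy here is an electronic energy at ωB97M-V/def2-TZVP on geometries from B3LYP-D3(BJ)/def2-SVP in the gas phase, and a barrier is counted from the reactant at its lowest located minimum.

B: How high is the climb?

A: The calculation gives a barrier of 15.4 kcal/mol in electronic energy above the reactant at its lowest located minimum at ωB97M-V/def2-TZVP//B3LYP-D3(BJ)/def2-SVP in the gas phase. The blind forecast of 26.0 kcal/mol for the barrier in electronic energy above the reactant at its lowest located minimum at ωB97M-V/def2-TZVP//B3LYP-D3(BJ)/def2-SVP in the gas phase came out 10.6 kcal/mol too high.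

B: Does the path offer another starting point?

A: It does, with a barrier of 14.2 kcal/mol in electronic energy above the minimum at the reactant end of the path at ωB97M-V/def2-TZVP//B3LYP-D3(BJ)/def2-SVP in the gas phase.

B: Now other levels on the same geometries.

A: The level of the optimisation itself yields a barrier of 17.5 kcal/mol in electronic energy above the reactant at its lowest located minimum at B3LYP-D3(BJ)/def2-SVP in the gas phase. Set against B3LYP-D3(BJ)/def2-SVP, B3LYP-D3(BJ)/6-31G(d)//B3LYP-D3(BJ)/def2-SVP lowers the barrier, counted from the reactant at its lowest located minimum, by 1.3 kcal/mol, both in electronic energy in the gas phase.

B: And the remaining two?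

A: Set against B3LYP-D3(BJ)/def2-SVP, B3LYP-D3(BJ)/def2-TZVP//B3LYP-D3(BJ)/def2-SVP moves the barrier, counted from the reactant at its lowest located minimum, by 0.7 kcal/mol, which counts as about the same, both in electronic energy in the gas phase. In the next comparison, set against B3LYP-D3(BJ)/def2-SVP, ωB97X-D/def2-SVP//B3LYP-D3(BJ)/def2-SVP moves the barrier, counted from the reactant at its lowest located minimum, by 0.0 kcal/mol, which counts as about the same, both in electronic energy in the gas phase.

B: What do the continuum solvents do?

A: Toluene comes first: going from the gas phase to a conductor-like polarizable continuum model of toluene at B3LYP-D3(BJ)/def2-SVP, in electronic energy, moves the barrier, counted from the reactant at its lowest located minimum, by 0.2 kcal/mol, which counts as about the same. With the second model, going from the gas phase to the SMD (solvation model based on density) continuum model of toluene at B3LYP-D3(BJ)/def2-SVP, in electronic energy, moves the barrier, counted from the reactant at its lowest located minimum, by 0.5 kcal/mol, which counts as about the same. For the polar medium, going from the gas phase to a conductor-like polarizable continuum model of acetonitrile at B3LYP-D3(BJ)/def2-SVP, in electronic energy, moves the barrier, counted from the reactant at its lowest located minimum, by 0.4 kcal/mol, which counts as about the same.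

B: Where does the step lead?

A: The path ends with a reaction energy of 3.3 kcal/mol in electronic energy between the minima at the two ends of the path at ωB97M-V/def2-TZVP//B3LYP-D3(BJ)/def2-SVP in the gas phase. Its optimisation level has a reaction energy of 4.8 kcal/mol in electronic energy between the minima at the two ends of the path at B3LYP-D3(BJ)/def2-SVP in the gas phase. The separate molecules show a reaction energy of 4.6 kcal/mol in electronic energy between the separate, relaxed molecules of the two sides at ωB97M-V/def2-TZVP//B3LYP-D3(BJ)/def2-SVP in the gas phase. The blind forecast of 1.0 kcal/mol for the reaction energy in electronic energy between the separate, relaxed molecules of the two sides at ωB97M-V/def2-TZVP//B3LYP-D3(BJ)/def2-SVP in the gas phase came out 3.6 kcal/mol too low.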